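The forecaster could see the two drawn structures, the list of bonds that change, and the method to be used. It could see no energy, no distance and no bond order from the calculation. The starting material is `[H]/N=C(\OC)C(=C)C`, written with labels as `[H]/N=[C:2](\[O:4]C)[C:1](C)=[CH2:3]`. In it the methoxy oxygen O4 is bonded to C2, the carbon that also carries the imine nitrogen. C2 is joined to C1, which bears a methyl group, and C1 is drawn with a double bond to the methylene carbon C3. The product is `C[O:4][CH2:3][C:1](C)=[C:2]=N`. There the methoxy group sits on C3, and C2 stands between two double bonds as drawn. On the way C3-O4 forms and O4-C2 breaks. C3-C1 drops to a single bond, and C1-C2 rises to a double bond. The oxygen therefore walks from one end of a three-carbon chain to the other.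

The forecaster pictured a bridged arrangement with O4 partly bonded to both ends of that chain. It reasoned that a shift of this kind should be unfavourable in orbital terms, so that the transition state would have to lean on polar character. The forecaster thought that the nitrogen lone pair and the methyl group on C1 would help only to a limited degree with no solvent around. It judged the oxygen to be a poor nucleophile toward C3. From all this a high barrier was expected. The forecaster argued that the product should be the costlier structure, and it concluded that the transition state would lie late. The leaving bond was expected to be long already, and the new bond was expected to be still stretched. The forecaster guessed that the forming bond would be the slightly shorter of the two.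

Now to the computed structure. At the saddle point the reacting atoms C1, C2, C3 and O4 make a ring of four atoms, and the path runs in one stage. For the new bond, the optimised geometry has C3-O4 at 1.85 Å at the transition state. The forecast of 1.98 Å for C3-O4 came out 0.13 Å too long, which counts as a hit. The bond to the old carbon comes next, with O4-C2 at 1.75 Å. On that distance, the forecast of 2.02 Å for O4-C2 came out 0.27 Å too long. The guess that the forming bond would be the slightly shorter of the two does not hold: it is the longer.

Lengths alone leave open how far each bond has changed. A word on the bookkeeping: the bond orders are of Wiberg's kind, in the IAO basis and the charges are IAO charges, at B3LYP-D3(BJ)/def2-SVP. By that count, C3-O4 stands at 52% of its change in bond order at the transition state, and O4-C2 stands at 50% of its change in bond order. Regarding where the saddle point sits along the path, the blind forecast that the transition state would be late does not hold: the transition state is central.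

What remains is the height of the climb. For the energies, the level is ωB97M-V/def2-TZVP//B3LYP-D3(BJ)/def2-SVP in the gas phase and the energies are given in electronic energy, unless something else is named; a barrier is counted from the minimum at the reactant end of the path. The calculation finds a barrier of 76.2 kcal/mol in electronic energy above the minimum at the reactant end of the path at ωB97M-V/def2-TZVP//B3LYP-D3(BJ)/def2-SVP in the gas phase. Set against this number, the blind forecast of 45.0 kcal/mol for the barrier in electronic energy above the minimum at the reactant end of the path at ωB97M-V/def2-TZVP//B3LYP-D3(BJ)/def2-SVP in the gas phase came out 31.2 kcal/mol too low.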